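Notes to self on a pair of ring contractions. Start from the drawings. The methyl member is `C[c:5]1[n:7][c:2](C)[nH][c:1]1O>>C[C:5]1=[N:7][C:2]2(C)N[C:1]12O` and the hydrogen member is `C[c:2]1[nH][c:1](O)[cH:5][n:7]1>>C[C:2]12N[C:1]1(O)[CH:5]=[N:7]2`. In each reactant, a five-membered ring holds two nitrogens. C1 carries the hydroxyl group, C2 carries a methyl group, and the ring nitrogen with its hydrogen sits between them. Across the ring the C1-C2 bond forms. That closes a three-membered ring of C1, C2 and that nitrogen, fused to a four-membered ring of C1, C2, N7 and C5. The one group that varies sits on C5. C5 takes no part in the new bond, but it is bonded directly to C1 and to N7.

What would one expect from the structures alone? The forecaster reasoned that the main costs of collapsing the ring should be alike in the two members. It reasoned that a methyl group on C5 should stabilise the localised double bond to N7 that develops there. In the reactant that help was thought to be weaker and spread out. The forecaster expected the methyl member to have the lower barrier, and it expected the margin to be small.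

Before any energy, the convention: the level is ωB97M-V/def2-TZVP//B3LYP-D3(BJ)/def2-SVP in the gas phase and the energies are given in electronic energy, unless something else is named; a barrier is counted from the minimum at the reactant end of the path. On which member comes out below: the blind forecast that the methyl member would have the lower barrier holds: the barrier in electronic energy above the minimum at the reactant end of the path at ωB97M-V/def2-TZVP//B3LYP-D3(BJ)/def2-SVP in the gas phase for the methyl member, 99.1 kcal/mol, is lower than that for the hydrogen member, 102.6 kcal/mol. From one member to the other, the calculation gives that the barrier in electronic energy above the minimum at the reactant end of the path at ωB97M-V/def2-TZVP//B3LYP-D3(BJ)/def2-SVP in the gas phase of the methyl member lies 3.5 kcal/mol below that of the hydrogen member. On the size of the gap: the blind forecast of 1.2 kcal/mol for the gap by which the methyl member would lie below the other, both barriers taken in electronic energy above the minimum at the reactant end of the path at ωB97M-V/def2-TZVP//B3LYP-D3(BJ)/def2-SVP in the gas phase, came out 2.3 kcal/mol too small.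

Next, where the step ends. The calculation gives that the reaction energy in electronic energy between the minima at the two ends of the path at ωB97M-V/def2-TZVP//B3LYP-D3(BJ)/def2-SVP in the gas phase for the methyl member, 70.4 kcal/mol, is lower than that for the hydrogen member, 75.6 kcal/mol.

Now the transition states, one bond at a time, starting with the bond across the ring. A word on method: the bond orders are of Wiberg's kind, in the IAO basis, at B3LYP-D3(BJ)/def2-SVP. On position along the path, the transition state is early in both members. For the progress of the new bond, the calculation gives that the share of its change in bond order that C1-C2 has made at the transition state of the hydrogen member, 28%, and that at the transition state of the methyl member, 30%, are about the same. For its length, the calculation gives that C1-C2 at the transition state of the hydrogen member, 1.90 Å, is shorter than that bond at the transition state of the methyl member, 1.97 Å.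

And the C1-C2 distance at the transition state against the barrier?

In this pair the lower barrier in electronic energy above the minimum at the reactant end of the path at ωB97M-V/def2-TZVP//B3LYP-D3(BJ)/def2-SVP in the gas phase goes with the longer C1-C2 distance at the transition state.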